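Two new bonds have to be made in `Clc1ccc([CH:5]=[N+:6]=[N-:2])cc1.C1CC1[C:8]#[CH:7]>>Clc1ccc([C@@H:5]2[N:6]=[N:2][C:8](C3CC3)=[CH:7]2)cc1`, C5-C7 and N2-C8, and none of the drawn bonds breaks. As drawn, from left to right, this step is a 1,3-dipolar cycloaddition of a diazo compound to an alkyne.

C5 is the diazo carbon, which carries the chlorophenyl ring and one hydrogen. N2 is the terminal nitrogen of the same unit, with N6 between the two. C7 is the terminal alkyne carbon, and C8 carries the cyclopropyl group. C5-C7 and N2-C8 close a ring of five atoms: C5, N6, N2, C8 and C7. In the drawn product C5-N6 drops to a single bond, while C7-C8 is a double bond there and a triple bond in the alkyne. How high is the saddle point on the way to this ring? And which number does one quote for it, once the kind of energy, the level of theory or the medium is exchanged?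

Here the level is ωB97M-V/def2-TZVP//B3LYP-D3(BJ)/def2-SVP in the gas phase, energies are told in electronic energy and a barrier is measured from the complex of the two partners, save where something else is named. The calculation finds a barrier of 20.3 kcal/mol in electronic energy above the complex of the two partners at ωB97M-V/def2-TZVP//B3LYP-D3(BJ)/def2-SVP in the gas phase. Other kinds of energy describe the same saddle point, and they form a ladder. Its first rung is a barrier of 20.6 kcal/mol in electronic energy with zero-point energy above the complex of the two partners at ωB97M-V/def2-TZVP//B3LYP-D3(BJ)/def2-SVP in the gas phase. The second rung is a barrier of 19.6 kcal/mol in enthalpy above the complex of the two partners at ωB97M-V/def2-TZVP//B3LYP-D3(BJ)/def2-SVP in the gas phase. The third rung is a barrier of 23.5 kcal/mol in free energy (harmonic, 1 atm) above the complex of the two partners at ωB97M-V/def2-TZVP//B3LYP-D3(BJ)/def2-SVP in the gas phase. The other standard state gives a barrier of 23.5 kcal/mol in free energy (harmonic, 1 M) above the complex of the two partners at ωB97M-V/def2-TZVP//B3LYP-D3(BJ)/def2-SVP in the gas phase.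

The treatment of low modes after Grimme gives each vibration an entropy between that of a harmonic oscillator and that of a free rotor, the closer to the rotor the softer the vibration, while zero-point energy and enthalpy stay harmonic. With that treatment the step has a barrier of 22.3 kcal/mol in free energy (low modes after Grimme, 1 atm) above the complex of the two partners at ωB97M-V/def2-TZVP//B3LYP-D3(BJ)/def2-SVP in the gas phase. Its other standard state gives a barrier of 22.3 kcal/mol in free energy (low modes after Grimme, 1 M) above the complex of the two partners at ωB97M-V/def2-TZVP//B3LYP-D3(BJ)/def2-SVP in the gas phase. The level of the geometries offers a second view of these kinds. For the harmonic treatment, going from electronic energy to free energy (harmonic, 1 atm) at B3LYP-D3(BJ)/def2-SVP in the gas phase raises the barrier, counted from the complex of the two partners, by 3.2 kcal/mol. For the low modes, going from electronic energy to free energy (low modes after Grimme, 1 atm) at B3LYP-D3(BJ)/def2-SVP in the gas phase raises the barrier, counted from the complex of the two partners, by 2.0 kcal/mol.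

What becomes of the barrier when only the level of theory is exchanged? On the geometries optimised at B3LYP-D3(BJ)/def2-SVP, the saddle point's and those of the minima on both sides, the barrier in electronic energy above the complex of the two partners in the gas phase comes to 18.6 kcal/mol at B3LYP-D3(BJ)/def2-SVP, 18.7 kcal/mol at B3LYP/6-31G(d), 20.8 kcal/mol at M06-2X/6-311+G(d,p), 21.1 kcal/mol at ωB97X-D/def2-SVP and 20.3 kcal/mol at ωB97M-V/def2-TZVP. Each entry can be set against the level of the geometries. To begin with, going from B3LYP-D3(BJ)/def2-SVP to B3LYP/6-31G(d)//B3LYP-D3(BJ)/def2-SVP, in electronic energy in the gas phase, moves the barrier, counted from the complex of the two partners, by 0.1 kcal/mol: the two values count as about the same. Next, going from B3LYP-D3(BJ)/def2-SVP to M06-2X/6-311+G(d,p)//B3LYP-D3(BJ)/def2-SVP, in electronic energy in the gas phase, raises the barrier, counted from the complex of the two partners, by 2.2 kcal/mol. In the remaining comparison, going from B3LYP-D3(BJ)/def2-SVP to ωB97X-D/def2-SVP//B3LYP-D3(BJ)/def2-SVP, in electronic energy in the gas phase, raises the barrier, counted from the complex of the two partners, by 2.5 kcal/mol.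

What does a continuum medium do to the barrier? Two media are on hand, each in two models. For the first, at B3LYP-D3(BJ)/def2-SVP, in electronic energy, a conductor-like polarizable continuum model of acetonitrile in place of the gas phase moves the barrier, counted from the complex of the two partners, by 0.6 kcal/mol: the two values count as about the same, and at B3LYP-D3(BJ)/def2-SVP, in electronic energy, the SMD (solvation model based on density) continuum model of acetonitrile in place of the gas phase moves the barrier, counted from the complex of the two partners, by 0.4 kcal/mol: the two values count as about the same. For the second, at B3LYP-D3(BJ)/def2-SVP, in electronic energy, a conductor-like polarizable continuum model of toluene in place of the gas phase moves the barrier, counted from the complex of the two partners, by 0.4 kcal/mol: the two values count as about the same, and at B3LYP-D3(BJ)/def2-SVP, in electronic energy, the SMD (solvation model based on density) continuum model of toluene in place of the gas phase moves the barrier, counted from the complex of the two partners, by 0.2 kcal/mol: the two values count as about the same.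

Where does the step lead? The step closes with a reaction energy of -49.2 kcal/mol in electronic energy between the minima at the two ends of the path at ωB97M-V/def2-TZVP//B3LYP-D3(BJ)/def2-SVP in the gas phase. The same path shows a reaction energy of -43.6 kcal/mol in electronic energy between the minima at the two ends of the path at B3LYP-D3(BJ)/def2-SVP in the gas phase.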